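Two bonds have to be made in `Clc1cccc([N:3]=[N+:1]=[N-:6])c1.O=C1OC(=O)[CH:4]=[CH:7]1>>O=C1OC(=O)[C@@H:4]2[N:6]=[N:1][N:3](c3cccc(Cl)c3)[C@H:7]12`: N3-C7 and N6-C4. No bond breaks as drawn, yet C7-C4 drops to a single bond, and N3-N1 drops to a single bond. As drawn, from left to right, this step is a 1,3-dipolar cycloaddition of an azide to an alkene.

Reading the structures, N3 carries the benzene ring, and the chlorine stands meta to it on that ring. N1 stands between N3 and N6. C4 and C7 are the two doubly bonded carbons of the anhydride ring, and each is attached to one carbonyl group. At the saddle point, the reacting atoms form a ring of five atoms. That saddle point and the minima on both sides were optimised at B3LYP-D3(BJ)/def2-SVP, and every other level named here is a single point on those structures.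

Two questions stand open for this one case. How high is the barrier at each level? How far does each number lie from the value at the level of the optimisation?

For the energies that enter now, unless something else is named, barriers are counted from the separated molecules and given in electronic energy, in the gas phase, at B3LYP-D3(BJ)/def2-SVP. The calculation gives the step a barrier that comes to 10.8 kcal/mol in electronic energy above the separated molecules at B3LYP-D3(BJ)/def2-SVP in the gas phase. What do the single points give for this same saddle point? The first of them yields a barrier that comes to 10.1 kcal/mol in electronic energy above the separated molecules at PBE0-D3(BJ)/def2-SVP//B3LYP-D3(BJ)/def2-SVP in the gas phase. The second yields a barrier that comes to 14.2 kcal/mol in electronic energy above the separated molecules at M06-2X/6-31G(d)//B3LYP-D3(BJ)/def2-SVP in the gas phase. The third yields a barrier that comes to 19.3 kcal/mol in electronic energy above the separated molecules at ωB97X-D/def2-TZVP//B3LYP-D3(BJ)/def2-SVP in the gas phase.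

The energy of the whole step is a separate question, and it is answered by the same levels in the same sequence. The level of the optimisation assigns the step a reaction energy that comes to -22.1 kcal/mol in electronic energy between the separate, relaxed molecules of the two sides at B3LYP-D3(BJ)/def2-SVP in the gas phase. The first single point assigns it a reaction energy that comes to -29.6 kcal/mol in electronic energy between the separate, relaxed molecules of the two sides at PBE0-D3(BJ)/def2-SVP//B3LYP-D3(BJ)/def2-SVP in the gas phase. The second assigns it a reaction energy that comes to -27.9 kcal/mol in electronic energy between the separate, relaxed molecules of the two sides at M06-2X/6-31G(d)//B3LYP-D3(BJ)/def2-SVP in the gas phase. The third assigns it a reaction energy that comes to -21.5 kcal/mol in electronic energy between the separate, relaxed molecules of the two sides at ωB97X-D/def2-TZVP//B3LYP-D3(BJ)/def2-SVP in the gas phase.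

That leaves the barriers again, each set against the level of the optimisation. How large is each shift, and in which direction does it run? For the first single point, going from B3LYP-D3(BJ)/def2-SVP to PBE0-D3(BJ)/def2-SVP//B3LYP-D3(BJ)/def2-SVP, in electronic energy in the gas phase, moves the barrier, counted from the separated molecules, by 0.7 kcal/mol: the two values count as about the same. For the second, going from B3LYP-D3(BJ)/def2-SVP to M06-2X/6-31G(d)//B3LYP-D3(BJ)/def2-SVP, in electronic energy in the gas phase, raises the barrier, counted from the separated molecules, by 3.4 kcal/mol. For the third, going from B3LYP-D3(BJ)/def2-SVP to ωB97X-D/def2-TZVP//B3LYP-D3(BJ)/def2-SVP, in electronic energy in the gas phase, raises the barrier, counted from the separated molecules, by 8.5 kcal/mol.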